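Groups around the reacting atoms in `O([C@H]1O[C@H](CN)[C@H]([C@@H]([C@H]1N)O)O)[C@@H]1[C@H](CC[N:9](C)[C@H](C1)CO)N.[CH2:1]([Br:4])c1ccc(cc1)F>>C[N@+:9]1([CH2:1]c2ccc(F)cc2)CC[C@H](N)[C@@H](O[C@H]2O[C@H](CN)[C@@H](O)[C@H](O)[C@H]2N)C[C@@H]1CO.[Br-:4]`: N9 is a ring nitrogen with a methyl group, and the ring carbon next to it carries a hydroxymethyl group. N9 has three carbon neighbours and no hydrogen. C1 is the methylene carbon between Br4 and a para-fluorophenyl ring. Elsewhere the substrate has hydroxyl and amino groups. N9-C1 forms and C1-Br4 breaks. The step is a displacement of halide from an alkyl halide by a tertiary amine.

Notes on the blind forecast, from structures alone. The forecaster reasoned that pulling a cation and an anion apart would cost energy. The forecaster expected a late transition state on account of that cost. Bromide as a leaving group should lower the barrier, and the benzylic carbon should do the same. The forecaster thought the hydroxyl and amino groups could reach the departing bromine and act as an internal shell around it. The substituted ring nitrogen should resist quaternisation, and that should keep N9-C1 long at the transition state. The forecaster judged that the internal help and the benzylic carbon would outweigh this resistance. It expected C1-Br4 to stretch well beyond its normal length. It expected N9-C1 to stay clearly longer than a finished bond.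

Geometry now. The calculation gives a C1-Br4 separation of 1.98 Å at the path's start and N9-C1 measuring 1.53 Å at the product end of the path. The saddle point shows lengths of 2.21 Å for N9-C1 and 2.51 Å for C1-Br4 at the saddle point. The forecast of 2.50 Å for C1-Br4 lay 0.01 Å too short. As for the nitrogen-carbon distance, the guess of 2.13 Å for N9-C1 was 0.08 Å too short.

GFN2-xTB provided charges and Wiberg bond orders. Bonding comes as N9-C1 with a bond order of 0.25 in the transition structure and C1-Br4 with a bond order of 0.51. By these bond orders, the transition state comes earlier than the late one that the forecaster expected. Which partner gives electrons? Here the substrate has given up charge at the saddle point, and the fluorobenzyl bromide has taken up charge at the saddle point.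

Now the energy. Barriers start from the two partners' complex, as gas-phase electronic energy, if nothing else is said. Structures and energies are those of the neural network potential OrbMol v2. The climb comes out as a barrier of 16.8 kcal/mol. The blind guess of 18.0 kcal/mol for the barrier turned out 1.2 kcal/mol too high. The path was followed from a single starting conformer. The potential was fitted to ωB97M-V in def2-TZVPD.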